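Which bonds are new and which are gone between the two sides of `C[C:6]#[N+:9][CH-:7]/[C:4](C1CCCC1)=[N:2]/C>>C[c:6]1[n:9][cH:7][c:4](C2CCCC2)[n:2]1C`? As drawn, from left to right, this step is a ring closure of a C-imidoyl nitrile ylide to an imidazole.

On the left, a methyl group sits on C6, the carbon at one end of the open chain, and a second methyl group sits on N2, the nitrogen at the other end. C4, bonded to N2, carries a cyclopentyl group, and C7, bonded to C4, carries one hydrogen. The reactant is one neutral molecule with two formal charges in its chain: plus on N9 and minus on C7. C6 is drawn with a triple bond to N9, and C4 with a double bond to N2. The right side also holds one molecule, an uncharged five-membered ring of C6, N9, C7, C4 and N2. The one new bond is C6-N2, which joins the two ends of the chain and closes this ring. No bond breaks outright as drawn. C4-N2 drops to a single bond, and C7-C4 rises to a double bond. C6-N9 is drawn as a double bond on the product side. The formal charges on N9 and C7 are gone from the product.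

Everything here is at B3LYP-D3(BJ)/def2-SVP in the gas phase, the geometries and harmonic frequencies too; both reaction energies are taken between the reactant and the product, each at its lowest located minimum, the reactant side's energy being taken off the product side's; in this class one molecule becomes another; 298.15 K, every species an ideal gas at 1 atm. The correction of this step is +5.7 kcal/mol: its reaction energy is -63.3 kcal/mol in electronic energy and -57.6 kcal/mol in free energy. Of this correction +2.2 kcal/mol is zero-point energy and thermal enthalpy and +3.5 kcal/mol the entropy term. Over 14,077 computed steps of every class in which one molecule becomes another (up to 26 non-hydrogen atoms), the correction has a median of 0.0 kcal/mol, and four in five lie between -1.7 kcal/mol and +2.8 kcal/mol; a step of an unknown class can go by its electronic reaction energy alone, give or take 2.8 kcal/mol. In this one class 43 steps are counted: median correction +4.9 kcal/mol, four fifths of them between +4.0 kcal/mol and +5.7 kcal/mol; the step told here stands at the upper end of that range. With the class known, add 4.9 kcal/mol to a further step's electronic reaction energy to get the one in free energy, with a margin of 0.9 kcal/mol, that range's farthest reach from its median; such a margin covers the correction alone and says nothing of how accurate either reaction energy is. This step by the coarser rule: -63.3 kcal/mol unchanged, against -57.6 kcal/mol from the calculation, a gap of 5.7 kcal/mol, outside that rule's margin of 2.8 kcal/mol. The class's rule yields -63.3 kcal/mol plus 4.9 kcal/mol, that is -58.4 kcal/mol, and leaves 0.8 kcal/mol to the computed -57.6 kcal/mol: inside the class's margin of 0.9 kcal/mol; the nearer estimate is the class's.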